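Look at what is drawn on the board: `[OH:1][C@@H]1[C@@](C)(C(=O)N[C@H]1C(C)C)O.O=[C:4](C(C)C)[n+:7]1ccc(cc1)N1CCCC1.[O-:5]C(=O)C(C)C>>O[C@]1(C)C(=O)N[C@H]([C@@H]1[O:1][C:4](=O)C(C)C)C(C)C.[OH:5]C(=O)C(C)C.c1c(cc[n:7]c1)N1CCCC1`. On the left you have three partners. The substrate is a five-membered ring with a nitrogen and a carbonyl group in it, and it bears two hydroxyl groups. The one to watch is O1, on a ring carbon that also carries a hydrogen. The isobutyryl pyrrolidinopyridinium has its positive charge on N7, and N7 is bonded to the carbonyl carbon C4. The isobutyrate has its negative charge on O5. What changes between left and right? O1-C4 forms and C4-N7 breaks, and O1-H1 breaks while H1-O5 forms. On the right you find an ester at O1, a neutral acid with the former H1 on O5, and the neutral pyridine.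

The step is an acyl transfer from an acyl pyridinium ion to an alcohol, with a carboxylate taking the proton.

Now put yourself in a forecaster's seat. The forecaster saw the drawings, the bonds that change, the method and what was asked, and no number. How high a barrier would that reasoning give? The forecaster pictured a tight ion pair at the beginning, with the charges staying close and then neutralised. It reasoned that this should hold the barrier down. The forecaster thought the pyrrolidino group would make the pyridine a slightly poorer leaving group, and that would raise the cost somewhat. The isopropyl group on C4 and the secondary alcohol were expected to add to the cost of the approach. The forecaster reasoned that two things should offset this: a very electrophilic cation and a carboxylate acting as a strong base in the gas phase.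

And the lengths at the transition state? The forecaster expected C4-N7 to lengthen as C4 pyramidalised. The forecaster judged this a weak bond to a good leaving group, and it thought such a bond should stretch readily. The forecaster also expected O1-H1 to be clearly stretched. It reasoned that O1 would need alkoxide character to add to the carbonyl.

Now the calculation. A neural network potential named OrbMol v2 provided coordinates and energies. The potential stands in for ωB97M-V/def2-TZVPD. Every electronic energy carries a correction from a small network trained on like steps at the potential's target DFT level. Counting starts at the starting minimum, in gas-phase electronic energy; at the start of the path the molecules lie together as a single complex.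

How high does the barrier lie? The calculation arrives at a barrier that comes to 6.2 kcal/mol. The blind forecast of 11.0 kcal/mol for the barrier was 4.8 kcal/mol too high. And the energy of the step as a whole? Here you have a reaction energy of -18.4 kcal/mol between the two end minima, the products lying together as one complex. The start is one located arrangement of the partners, in one conformer, which need not be the lowest.

Turn to the saddle point and the new bonds. For the acyl group on O1, compare O1-C4 measuring 2.09 Å at the saddle point with O1-C4 measuring 1.37 Å at the path's product end. The proton's new partner gives H1-O5 at 1.08 Å at the saddle point against H1-O5 measuring 0.98 Å at the product end of the path. GFN2-xTB provided the Wiberg bond orders. How far have the new bonds come? The saddle point shows an O1-C4 bond order of 0.26 in the transition structure and an H1-O5 bond order of 0.61.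

What of the bond to N7? There you read a C4-N7 bond order of 0.86. The geometries set C4-N7 measuring 1.46 Å at the reactant end of the path beside C4-N7 at 1.51 Å in the transition state. The guess of 1.80 Å for C4-N7 ended up 0.29 Å too long.

Last, the proton's old bond. Here you read an O1-H1 bond order of 0.23. The lengths set O1-H1 measuring 1.00 Å in the path's first minimum beside O1-H1 of length 1.39 Å at the transition state. The forecast of 1.30 Å for O1-H1 turned out 0.09 Å too short. Zero-point energy is missing from the electronic energies, while a hydrogen moves in this step. The drawing leaves out a hydrogen bond from a hydroxyl hydrogen of the substrate that stays on its atom to O1, present at the start and at the saddle point. At the end of this path the pyridine has left the carbon; a shallow tetrahedral adduct on the way is not ruled out at the reference level.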